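The bonds to be made and broken are named by their atom labels in the reaction `[H]/[N:9]=[CH:2]/C1[CH:3]([OH:1])[CH:4]1C>>C[CH:4]1C([CH:3]=[O:1])[CH:2]1[NH2:9]`. A class means here the same pattern of bonds that form, break or change their order, between the same elements; its members are steps of two public data sets, computed anew. Both sides are neutral and hold the same atoms, so the step is an isomerisation. The reactant is a cyclopropane whose three ring carbons are C3, C4 and one unlabelled carbon. C3 bears one hydrogen and a hydroxyl group, with O1 as its oxygen and H1 as its hydrogen. C4 bears one hydrogen and a methyl group. The unlabelled ring carbon bears one hydrogen and the imine carbon C2. C2 carries one hydrogen of its own and is joined by a double bond to N9, which also carries one hydrogen. Two bonds form in this step, C2-C4 and N9-H1. Two bonds break, C4-C3 and O1-H1. C3-O1 rises to a double bond, and C2-N9 drops to a single bond. H1 thus passes from O1 to N9, while C4 exchanges its bond to C3 for a bond to C2. The unlabelled carbon keeps its bonds to C2, C3 and C4 on both sides of the reaction. At the saddle point the reacting atoms O1, H1, N9, C2, C4 and C3 form a ring of six atoms. The product holds a new cyclopropane ring made of C2, C4 and the unlabelled carbon, with an amino group on C2 and a formyl group, built from C3 and O1, on the unlabelled carbon. Both barriers are electronic energies in the gas phase, counted from the minimum at the reactant end of the path, on geometries from B3LYP-D3(BJ)/def2-SVP. This step's barrier reads 40.0 kcal/mol at B3LYP/def2-SVP and 39.5 kcal/mol at B3LYP-D3(BJ)/def2-SVP, a move by -0.5 kcal/mol. That move has a median of -0.7 kcal/mol in its class (31 steps computed alike) and runs from -1.4 kcal/mol to +0.1 kcal/mol in eight of ten: this step lies inside that span. What to allow for on a next step of this class computed alike: 0.8 kcal/mol around the barrier at B3LYP/def2-SVP with the class's median added, as in eight of ten or more of these steps. This step's own sum, 39.3 kcal/mol, misses its barrier at B3LYP-D3(BJ)/def2-SVP by 0.2 kcal/mol: within the allowance; without the median added the miss is 0.5 kcal/mol; this step is one of the 31 steps counted.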